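`FC(F)(F)/[C:8](=[CH:1]/[C:3](c1ccccc1Cl)=[O:9])[O:5][SiH3:4]`

The reactant is a chain of three carbons, C8, C1 and C3. C8 bears the trifluoromethyl group and O5, and O5 carries the silyl group through Si4. C3 bears the chlorophenyl ring and O9, a carbonyl oxygen. C1 stands between them with its single hydrogen. The step as drawn is `FC(F)(F)/[C:8](=[CH:1]/[C:3](c1ccccc1Cl)=[O:9])[O:5][SiH3:4]>>FC(F)(F)[C:8](/[CH:1]=[C:3](/c1ccccc1Cl)[O:9][SiH3:4])=[O:5]`.

Read across the arrow, O9-Si4 forms and O5-Si4 breaks. C3-C1 rises to a double bond, and C8-O5 rises to a double bond. O9-C3 drops to a single bond, as does C1-C8. The step drawn here, read from left to right, is a 1,5-shift of a silyl group between the two oxygens of a silyl enol ether of a 1,3-dicarbonyl compound.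

How high is the saddle point between these two ends? And what becomes of that height when the kind of energy or the starting point of the count changes?

The height needs a convention: barriers are counted from the reactant at its lowest located minimum; unless something else is named they are given in electronic energy, in the gas phase, at ωB97M-V/def2-TZVP//B3LYP-D3(BJ)/def2-SVP. In the calculation, the silyl group crosses from O5 to O9 over a 7.7 kcal/mol barrier in electronic energy above the reactant at its lowest located minimum at ωB97M-V/def2-TZVP//B3LYP-D3(BJ)/def2-SVP in the gas phase.

What does zero-point energy do to this count? With it included, the climb comes out as a 7.6 kcal/mol barrier in electronic energy with zero-point energy above the reactant at its lowest located minimum at ωB97M-V/def2-TZVP//B3LYP-D3(BJ)/def2-SVP in the gas phase.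

What does enthalpy give? The enthalpy of activation is the enthalpy of the transition state minus that of the reactant, at constant pressure. For this step the calculation places a 7.0 kcal/mol barrier in enthalpy above the reactant at its lowest located minimum at ωB97M-V/def2-TZVP//B3LYP-D3(BJ)/def2-SVP in the gas phase. Going from electronic energy to enthalpy at B3LYP-D3(BJ)/def2-SVP in the gas phase moves the barrier, counted from the reactant at its lowest located minimum, by 0.7 kcal/mol, which counts as about the same.

And free energy? The computed value is an 8.6 kcal/mol barrier in free energy (harmonic, 1 atm) above the reactant at its lowest located minimum at ωB97M-V/def2-TZVP//B3LYP-D3(BJ)/def2-SVP in the gas phase. Going from electronic energy to free energy (harmonic, 1 atm) at B3LYP-D3(BJ)/def2-SVP in the gas phase moves the barrier, counted from the reactant at its lowest located minimum, by 0.9 kcal/mol, which counts as about the same.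

The treatment of the low modes is the next choice. Treating them after Grimme yields an 8.2 kcal/mol barrier in free energy (low modes after Grimme, 1 atm) above the reactant at its lowest located minimum at ωB97M-V/def2-TZVP//B3LYP-D3(BJ)/def2-SVP in the gas phase.

The standard state is the last choice. The other standard state brings an 8.6 kcal/mol barrier in free energy (harmonic, 1 M) above the reactant at its lowest located minimum at ωB97M-V/def2-TZVP//B3LYP-D3(BJ)/def2-SVP in the gas phase. Its counterpart with the Grimme treatment is an 8.2 kcal/mol barrier in free energy (low modes after Grimme, 1 M) above the reactant at its lowest located minimum at ωB97M-V/def2-TZVP//B3LYP-D3(BJ)/def2-SVP in the gas phase.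

From where is the climb counted? So far the zero has been the reactant at its lowest located minimum. The minimum at the reactant end of the path is a starting point of its own. Counted from there, the saddle point lies at a 7.7 kcal/mol barrier in electronic energy above the minimum at the reactant end of the path at ωB97M-V/def2-TZVP//B3LYP-D3(BJ)/def2-SVP in the gas phase.

Where does the step lead?

The step shows a reaction energy in electronic energy between the minima at the two ends of the path at B3LYP-D3(BJ)/def2-SVP in the gas phase that comes to 1.4 kcal/mol.

The path has a reaction energy in electronic energy between the minima at the two ends of the path at ωB97M-V/def2-TZVP//B3LYP-D3(BJ)/def2-SVP in the gas phase that comes to 2.1 kcal/mol.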